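Student: How high is the barrier when these two molecules close their new ring, and what does the transition state look like?

Tutor: Let us start where somebody with only the drawings would start. The forecaster thought of a cycloaddition in which both new bonds would be made in a single transition state. The forecaster reasoned that the alkene should be receptive to attack, since one of its carbons carries both the ester group and the ring ketone. It reasoned that the carbon being turned into a quaternary centre would keep its incoming partner at a somewhat greater distance. The contact to oxygen at the other alkene carbon was expected to be somewhat closer. For the energy, the forecaster argued that a small dipole and an activated alkene should give an easy electronic climb, and that the loss of freedom on tightening the complex into a ring would add a penalty on top. The forecaster judged that two partly made bonds should mean a central transition state.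

Now to the structures themselves. To fix the names, partner A is `[CH:4]#[N+:9][O-:8]`, which bears C4, O8 and N9, and partner B is `COC(=O)[C:6]1=[CH:7]CCC1=O`, which bears C6 and C7. Two bonds form: C4-C6 forms and O8-C7 forms. That closes a ring of five atoms in the product, fused to the ring of five carbons that partner B brings along. C6 keeps its ester group and its ketone neighbour and ends with four carbon substituents. The drawn triple bond C4-N9 drops to a double bond, and the double bond C6-C7 drops to a single bond.

How close have the partners come at the saddle point? The optimised structure has C4-C6 at 2.20 Å at the transition state. On this carbon-carbon contact, the forecast of 2.30 Å for C4-C6 was 0.10 Å too long, which counts as a hit. The other contact appears with O8-C7 at 2.20 Å. The forecast of 2.20 Å for O8-C7 was exactly right, which counts as a hit.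

Lengths alone do not tell how much bonding is there, and for that we need a definition: by bond order is meant the Wiberg bond order in the IAO basis, by charge the IAO charge, at B3LYP-D3(BJ)/def2-SVP. With that settled, the bond order of C4-C6 at the transition state, 0.28, and that of O8-C7, 0.28, are about the same. Set against the finished ring, the two forming bonds have made 29% of their change in bond order on average at the transition state. Turning to where the saddle point lies along the path, the blind forecast that the transition state would be central does not hold: this is an early transition state.

What does it cost to get there? One convention before any energy: unless something else is named, an energy here is a free energy (harmonic, 1 atm) at ωB97M-V/def2-TZVP on geometries from B3LYP-D3(BJ)/def2-SVP in the gas phase, and a barrier is counted from the complex of the two partners. A look at the two molecules apart is useful, and in that breakdown the 20.3 kcal/mol of electronic energy to distort partner A, the 5.2 kcal/mol of electronic energy to distort partner B and the electronic interaction energy of -18.1 kcal/mol between them add up to the barrier of 7.4 kcal/mol in electronic energy above the separated molecules at B3LYP-D3(BJ)/def2-SVP in the gas phase. The product end of the path lies at a -32.3 kcal/mol reaction energy in free energy (harmonic, 1 atm) between the minima at the two ends of the path at ωB97M-V/def2-TZVP//B3LYP-D3(BJ)/def2-SVP in the gas phase. For the climb itself the calculation gives a 21.2 kcal/mol barrier in free energy (harmonic, 1 atm) above the complex of the two partners at ωB97M-V/def2-TZVP//B3LYP-D3(BJ)/def2-SVP in the gas phase. Regarding that height, the blind forecast of 16.0 kcal/mol for the barrier in free energy (harmonic, 1 atm) above the complex of the two partners at ωB97M-V/def2-TZVP//B3LYP-D3(BJ)/def2-SVP in the gas phase was 5.2 kcal/mol too low.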